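For the step `[cH:9]1[cH:4][cH:2][n:7][n:3][cH:11]1.CC(C)[C:1](C)=[CH2:8]>>CC(C)[C@@:1]1(C)[C@@H:11]2[CH:9]=[CH:4][C@@H:2]([N:7]=[N:3]2)[CH2:8]1`, what barrier does the calculation give, and how far does that number differ from level to level?

C1 of the alkene `CC(C)[C:1](C)=[CH2:8]` carries a methyl group and an isopropyl group, while its partner in the double bond, C8, is a methylene end. In the ring `[cH:9]1[cH:4][cH:2][n:7][n:3][cH:11]1`, four carbons and two adjacent nitrogens, N7 and N3, make up the six ring atoms. C2 is bonded to N7 and C11 to N3, and each of these two carbons carries one hydrogen. The drawing joins C8 to C2 and C1 to C11, so two bonds form. In the product, C8-C1 drops to a single bond, and C2-N7, N3-C11, C4-C2 and C9-C11 each drop to a single bond. N7-N3 and C9-C4 each gain double-bond character.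

The step drawn here, read from left to right, is a Diels-Alder reaction of an azine with an alkene.

How high is the saddle point between the two sides, and what reaction energy stands beside it? The saddle point and the minima on both sides were optimised at B3LYP-D3(BJ)/def2-SVP, and every other level named below is a single point on those geometries.

The setting, unless another is named: electronic energy, B3LYP-D3(BJ)/def2-SVP, the gas phase; a barrier is measured from the separated molecules. For this addition the calculation finds a 24.4 kcal/mol barrier above the separated molecules, in electronic energy at B3LYP-D3(BJ)/def2-SVP in the gas phase. The two new bonds come with a reaction energy between the separate, relaxed molecules of the two sides, in electronic energy at B3LYP-D3(BJ)/def2-SVP in the gas phase that comes to -5.6 kcal/mol.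

What do the single points say, taken name by name? First the step has a 24.3 kcal/mol barrier above the separated molecules, in electronic energy at B3LYP-D3(BJ)/6-31G(d)//B3LYP-D3(BJ)/def2-SVP in the gas phase. Its two sides stand at a reaction energy between the separate, relaxed molecules of the two sides, in electronic energy at B3LYP-D3(BJ)/6-31G(d)//B3LYP-D3(BJ)/def2-SVP in the gas phase that comes to -6.0 kcal/mol. Set against B3LYP-D3(BJ)/def2-SVP, B3LYP-D3(BJ)/6-31G(d)//B3LYP-D3(BJ)/def2-SVP moves the barrier, counted from the separated molecules, by 0.1 kcal/mol, which counts as about the same, both in electronic energy in the gas phase.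

Next the addition carries a 20.8 kcal/mol barrier above the separated molecules, in electronic energy at PBE0-D3(BJ)/def2-SVP//B3LYP-D3(BJ)/def2-SVP in the gas phase. For its two sides there is a reaction energy between the separate, relaxed molecules of the two sides, in electronic energy at PBE0-D3(BJ)/def2-SVP//B3LYP-D3(BJ)/def2-SVP in the gas phase that comes to -15.3 kcal/mol. Set against B3LYP-D3(BJ)/def2-SVP, PBE0-D3(BJ)/def2-SVP//B3LYP-D3(BJ)/def2-SVP lowers the barrier, counted from the separated molecules, by 3.6 kcal/mol, both in electronic energy in the gas phase.

A pair of single points comes next. The computed step has a 24.8 kcal/mol barrier above the separated molecules, in electronic energy at M06-2X/6-311+G(d,p)//B3LYP-D3(BJ)/def2-SVP in the gas phase, next to a reaction energy between the separate, relaxed molecules of the two sides, in electronic energy at M06-2X/6-311+G(d,p)//B3LYP-D3(BJ)/def2-SVP in the gas phase that comes to -10.4 kcal/mol. Set against B3LYP-D3(BJ)/def2-SVP, M06-2X/6-311+G(d,p)//B3LYP-D3(BJ)/def2-SVP moves the barrier, counted from the separated molecules, by 0.4 kcal/mol, which counts as about the same, both in electronic energy in the gas phase. The second of the pair brings a 27.4 kcal/mol barrier above the separated molecules, in electronic energy at M06-2X/def2-TZVP//B3LYP-D3(BJ)/def2-SVP in the gas phase, next to a reaction energy between the separate, relaxed molecules of the two sides, in electronic energy at M06-2X/def2-TZVP//B3LYP-D3(BJ)/def2-SVP in the gas phase that comes to -7.4 kcal/mol. Set against B3LYP-D3(BJ)/def2-SVP, M06-2X/def2-TZVP//B3LYP-D3(BJ)/def2-SVP raises the barrier, counted from the separated molecules, by 3.0 kcal/mol, both in electronic energy in the gas phase.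

The last single point leaves the addition with a 28.1 kcal/mol barrier above the separated molecules, in electronic energy at ωB97X-D/6-311+G(d,p)//B3LYP-D3(BJ)/def2-SVP in the gas phase. The two sides of the step stand at a reaction energy between the separate, relaxed molecules of the two sides, in electronic energy at ωB97X-D/6-311+G(d,p)//B3LYP-D3(BJ)/def2-SVP in the gas phase that comes to -9.6 kcal/mol. Set against B3LYP-D3(BJ)/def2-SVP, ωB97X-D/6-311+G(d,p)//B3LYP-D3(BJ)/def2-SVP raises the barrier, counted from the separated molecules, by 3.7 kcal/mol, both in electronic energy in the gas phase.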